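`CC[N:7]([CH2:5][NH:1]N)[CH2:3]C`

Let us begin at the whiteboard with what sits on each atom of the reactant. N7 carries two ethyl groups and the methylene carbon C5. One of those ethyl groups is attached through its own methylene carbon, C3, and that is the ethyl group we watch. C5 links N7 to N1. N1 carries one hydrogen and a terminal amino group, so two nitrogens stand on either side of a single methylene carbon.

We write the reaction as drawn: `CC[N:7]([CH2:5][NH:1]N)[CH2:3]C>>CC[N:7]=[CH2:5].C[CH2:3][NH:1]N`. On the right we find two molecules. In one, C5 is doubly bonded to N7, and N7 keeps its other ethyl group. In the other, C3 sits on N1, and N1 keeps its hydrogen and its amino group.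

Reading the two sides, we list the changes. N1-C3 forms. C3-N7 breaks. N1-C5 breaks. C5-N7 rises to a double bond. So one new bond forms and two bonds break, and the ethyl group on C3 has changed nitrogens. N1, C3, N7 and C5 are the reacting atoms, and at the transition state they form a ring of four atoms.

We fix our terms on the board now. What follows is electronic energy at B3LYP-D3(BJ)/def2-SVP in the gas phase wherever nothing else is named, with each barrier counted from the minimum at the reactant end of the path. By bond order is meant the Wiberg bond order in the IAO basis, by charge the IAO charge.

Where does the transition state lie? The transition state lies at 30% of the stretch of the path in which the bonds change, and judged by how far the bond changes have come, the transition state is early.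

How high is the saddle point? The calculation gives a barrier of 79.0 kcal/mol in electronic energy above the minimum at the reactant end of the path at B3LYP-D3(BJ)/def2-SVP in the gas phase. Beside it stands a barrier of 85.0 kcal/mol in electronic energy above the minimum at the reactant end of the path at ωB97M-V/def2-TZVP//B3LYP-D3(BJ)/def2-SVP in the gas phase.

Does N1-C5 change together with the other two bonds, or do they change one after the other? Along the path N1-C5 lags behind C3-N7, and along the path N1-C5 lags behind N1-C3.

Let us stop on the path and read the three bonds N1-C3, C3-N7 and N1-C5 at one place. 50% into the stretch of the path in which the bonds change, the electronic energy at B3LYP-D3(BJ)/def2-SVP in the gas phase stands at 66.6 kcal/mol above the minimum at the reactant end of the path; N1-C3 is 1.75 Å long (bond order 0.78), C3-N7 is 2.52 Å long (0.08), N1-C5 is 1.55 Å long (0.80).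

We go on along the path and keep our eye on N1-C5, the bond that ties C5 to N1. 99% into that stretch the energy stands at 23.9 kcal/mol; N1-C3 is 1.45 Å long (bond order 1.00), C3-N7 is 3.13 Å long (0.00), N1-C5 is 2.20 Å long (0.16).

At 99% of that stretch the path is not yet at its end: the energy there lies 15.5 kcal/mol above the minimum at the product end of the path. For the whole step we have a reaction energy of 8.4 kcal/mol in electronic energy between the minima at the two ends of the path at B3LYP-D3(BJ)/def2-SVP in the gas phase.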